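The methoxy member: `CO[C:2]1=[CH:4][CH:6]=[CH:3][C@@H:5]1[SiH3:7]>>CO[C@@:2]1([SiH3:7])[CH:4]=[CH:6][CH:3]=[CH:5]1`. The benzyl member: `c1ccc(C[C:2]2=[CH:4][CH:6]=[CH:3][C@@H:5]2[SiH3:7])cc1>>c1ccc(C[C@:2]2([SiH3:7])[CH:5]=[CH:3][CH:6]=[CH:4]2)cc1`. Each of the two reactions drawn here, read from left to right, is a [1,5]-sigmatropic shift of a silyl group around a cyclopentadiene ring.

What stays the same in the methoxy member and the benzyl member is the working core. Each starting molecule is a ring of five carbons with a silyl group on its one saturated ring carbon, C5, which also carries a hydrogen. The ring double bonds are C2-C4 and C6-C3, and C2 is a direct ring neighbour of C5. In both reactions the new bond Si7-C2 forms and Si7-C5 breaks, which places the silyl group on the neighbouring ring carbon. C5-C3 rises to a double bond and C4-C6 rises to a double bond, while C2-C4 drops to a single bond and C6-C3 drops to a single bond.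

The one group that is changed stands on C2. In the methoxy member it is joined to C2 through oxygen; in the benzyl member it is joined through a methylene carbon that carries a phenyl ring. Either way it sits directly on the atom that gains a bond to silicon, next to C5, the atom that loses one. Each product is a cyclopentadiene with C2 saturated, holding both the silyl group and the varied group.

The zero of both barriers is the reactant at its lowest located minimum; at 1.0 kcal/mol or less a gap counts as too close to call; the numbers compared are barriers at B3LYP-D3(BJ)/def2-SVP in the gas phase; one set of geometries, from B3LYP-D3(BJ)/def2-SVP, serves both kinds of energy, and the harmonic frequencies come from there too; 298.15 K and 1 atm, ideal gas, are the conditions of the free energies.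

For the methoxy member the barrier in electronic energy is 20.9 kcal/mol, for the benzyl member it is 15.7 kcal/mol; the gap is 5.2 kcal/mol, and the lower barrier is the benzyl member's.

The barriers in free energy are 21.2 kcal/mol for the methoxy member and 17.0 kcal/mol for the benzyl member; the benzyl member's is the lower by 4.2 kcal/mol.

With the change of the kind of energy the methoxy member's barrier moves by +0.3 kcal/mol and the benzyl member's by +1.3 kcal/mol: the gap (the benzyl member's barrier less the methoxy member's) goes from -5.2 kcal/mol to -4.2 kcal/mol and so moves by 1.0 kcal/mol.

For the 132 pairs counted in this class, which 107 reactions make up, the median size of a barrier's move is 0.5 kcal/mol, that of a gap's move 0.3 kcal/mol; 0.6 kcal/mol or less is the move of eight gaps in ten; among the 98 pairs with a called gap in electronic energy the order is the same in free energy for 93, the other way round for none and too close to call for 5; this pair is one of those counted.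

As for a further pair of this class, the estimate of the gap in free energy is the gap in electronic energy, to within 0.6 kcal/mol in eight cases of ten; the barriers themselves move somewhat further: 0.5 kcal/mol in the median against 0.3 kcal/mol, less than twice as far; the 0.6 kcal/mol comes from the spread of the gaps' moves and says nothing of the error of the harmonic treatment.

For this pair the gap's move is 1.0 kcal/mol: beyond the 0.6 kcal/mol that covers eight cases of ten; the order of the two holds, with the benzyl member the lower in electronic energy as in free energy.

How often such an estimate holds was counted on some computed cases of the class; for further cases it may hold less often.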